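`C=CC[N+:5](=[CH2:3])[O-:8].C/[CH:7]=[CH:2]/CO>>C=CC[N:5]1[CH2:3][C@@H:2](CO)[C@H:7](C)[O:8]1`

`C=CC[N+:5](=[CH2:3])[O-:8].CO/[CH:2]=[CH:7]/C>>C=CC[N:5]1[CH2:3][C@H:2](OC)[C@@H:7](C)[O:8]1`

The pair shown is made of two reactions of a single class: from left to right as drawn, a 1,3-dipolar cycloaddition of a nitrone to an alkene each time.

Same in both members: the left-hand side holds the nitrone, with its methylene end C3 double-bonded to N5, with O8 and an allyl group on N5, plus an alkene whose double bond joins C2 and C7, with a methyl group on C7. The right-hand side is one molecule each time, built around a five-membered ring of N5, C3, C2, C7 and O8. Two bonds form, C3-C2 and O8-C7; the left-hand side has neither. C3-N5 drops to a single bond, and C2-C7 drops to a single bond. The formal plus charge on N5 and the formal minus charge on O8 are gone on the right-hand side.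

The one changed group sits on C2. In the hydroxymethyl member, C2 carries a hydroxymethyl group, attached through its carbon; its oxygen stands two bonds away from C2. In the methoxy member, C2 carries a methoxy group, attached through its oxygen; that oxygen is bonded directly to C2. On both sides of each reaction the group stays on C2, an atom whose bonds change: an alkene carbon on the left-hand side, a ring carbon bonded to C3 and C7 on the right-hand side.

Neither the kind of energy nor the level changes: each number is an electronic reaction energy at B3LYP-D3(BJ)/def2-SVP; lower means further towards the negative; at 1.0 kcal/mol or less apart, two reaction energies are too close to call; the same structures, those optimised in the gas phase, are used in both media; for both members the reaction energy is taken between the separate, relaxed molecules of the two sides, right-hand side less left-hand side. In the gas phase the hydroxymethyl member shows a reaction energy of -36.4 kcal/mol, the methoxy member one of -30.4 kcal/mol: the hydroxymethyl member is lower in reaction energy by 6.0 kcal/mol. In a conductor-like polarizable continuum model of toluene the reaction energy of the hydroxymethyl member is -34.1 kcal/mol and that of the methoxy member -28.7 kcal/mol; the difference comes to 5.4 kcal/mol, and the lower value belongs to the hydroxymethyl member. Subtracting the hydroxymethyl member's reaction energy from the methoxy member's gives the energy of a formal exchange: the methoxy member's reaction forwards, the hydroxymethyl member's backwards. The step from the gas phase to the conductor-like model of toluene changes the reaction energy of the hydroxymethyl member by +2.3 kcal/mol and that of the methoxy member by +1.7 kcal/mol; the difference was +6.0 kcal/mol and becomes +5.4 kcal/mol: a change of 0.6 kcal/mol. In this class, where 286 pairs of 353 reactions are counted, the median shift of a reaction energy is 2.1 kcal/mol in size, the median change of a difference 0.4 kcal/mol; eight in ten differences change by 0.7 kcal/mol or less; 195 pairs can be ranked in the gas phase, and in the conductor-like model of toluene the ranking is unchanged in 176, reversed in none and lost, as too close, in 19; this pair was itself counted. For a pair of the class that was not counted, estimate the difference in the conductor-like model of toluene by the one in the gas phase; eight times out of ten the two lie within 0.7 kcal/mol; the lower member stays the lower in 176 of 195 pairs that can be ranked; the 0.4 kcal/mol of a difference compares with 2.1 kcal/mol for a reaction energy on its own: at least double; agreement between the two settings is counted; the accuracy of the continuum model is a separate matter. Held against that rule, this pair's difference changes by 0.6 kcal/mol, within the rule's 0.7 kcal/mol; and the hydroxymethyl member keeps the lower reaction energy from the gas phase to the conductor-like model of toluene.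

How often such an estimate holds was counted on some computed cases of the class; for further cases it may hold less often.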